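Formaldehyde, `[CH2:8]=[O:6]`, is the partner in both members. The hydrogen member brings `[H]/[N:5]=[C:4](\[CH2:2]C)NC`, and the methyl member brings `[H]/[N:5]=[C:4](/NC)[CH:2](C)C`. In each, C4 bears C2, a methylamino group and the imine nitrogen N5 with its hydrogen H5. C2 carries one methyl group and two hydrogens in the hydrogen member, and two methyl groups and one hydrogen in the methyl member. The group that varies thus sits on an atom that changes its bonds: C2-C4 breaks and a bond from C2 to C8 forms. H5-N5 breaks and O6-H5 forms, and the reacting atoms make a ring of six atoms at the transition state.

What should one added methyl on C2 do to the barrier? The forecaster pictured C2 as a centre with a partial negative charge at the transition state. The forecaster reasoned that the added methyl would weaken C2-C4 somewhat and that this would help. The forecaster argued that alkyl groups would push electron density onto such a centre. The forecaster judged that the added methyl would also hinder the approach of C2 to C8. The forecaster concluded that these penalties would outweigh the weakening of the bond. The forecaster expected the hydrogen member to have the lower barrier and put a size on the gap.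

What follows is electronic energy at ωB97M-V/def2-TZVP on geometries from B3LYP-D3(BJ)/def2-SVP in the gas phase wherever nothing else is named, with each barrier counted from the complex of the two partners. The blind forecast that the hydrogen member would have the lower barrier holds: the barrier in electronic energy above the complex of the two partners at ωB97M-V/def2-TZVP//B3LYP-D3(BJ)/def2-SVP in the gas phase for the methyl member, 82.4 kcal/mol, is higher than that for the hydrogen member, 80.7 kcal/mol. As to the size of the gap, the blind forecast of 2.5 kcal/mol for the gap by which the hydrogen member would lie below the other, both barriers taken in electronic energy above the complex of the two partners at ωB97M-V/def2-TZVP//B3LYP-D3(BJ)/def2-SVP in the gas phase, came out 0.8 kcal/mol too large, which counts as a hit. In the calculation, the barrier in electronic energy above the complex of the two partners at ωB97M-V/def2-TZVP//B3LYP-D3(BJ)/def2-SVP in the gas phase of the methyl member lies 1.7 kcal/mol above that of the hydrogen member.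

What do the two transition states look like? Here, by bond order is meant the Wiberg bond order in the IAO basis, by charge the IAO charge, at B3LYP-D3(BJ)/def2-SVP. The varied group sits on C2, and the bonds at that atom are the ones to ask about next. For the breaking bond, the share of its change in bond order that C2-C4 has made at the transition state of the hydrogen member, 66%, and that at the transition state of the methyl member, 67%, are about the same. For the forming bond, the share of its change in bond order that C8-C2 has made at the transition state of the hydrogen member, 47%, and the share of its change in bond order that C2-C8 has made at the transition state of the methyl member, 45%, are about the same.

What of H5, which passes from N5 to O6? On the side of N5, the share of its change in bond order that H5-N5 has made at the transition state of the hydrogen member, 42%, and that at the transition state of the methyl member, 38%, are about the same. On the side of O6, the share of its change in bond order that O6-H5 has made at the transition state of the hydrogen member, 39%, and that at the transition state of the methyl member, 36%, are about the same.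

How do the bonds stand within each member? C2-C4 is further along than C8-C2 at the transition state of the hydrogen member, and at the transition state of the methyl member, C2-C8 is less advanced than C2-C4. At the transition state of the hydrogen member, H5-N5 and O6-H5 are about equally far along, and at the transition state of the methyl member, H5-N5 and O6-H5 are about equally far along. Along the path, the transition state is central in both members.

Which charges are there on the carbon atoms? At the atom that bears the varied group, the charge on C2 at the transition state of the methyl member, -0.20 e, is more positive than that at the transition state of the hydrogen member, -0.37 e. At the atom it leaves, the charge on C4 at the transition state of the hydrogen member, 0.26 e, and that at the transition state of the methyl member, 0.26 e, are about the same. At the atom it joins, the charge on C8 at the transition state of the hydrogen member, 0.07 e, and that at the transition state of the methyl member, 0.06 e, are about the same.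

Where does the step end? For the two ends of the path, the reaction energy in electronic energy between the minima at the two ends of the path at ωB97M-V/def2-TZVP//B3LYP-D3(BJ)/def2-SVP in the gas phase for the hydrogen member, 1.2 kcal/mol, and that for the methyl member, 0.8 kcal/mol, are about the same.

Two barriers remain to be named. The hydrogen member has a barrier for the hydrogen member of 73.7 kcal/mol in electronic energy above the complex of the two partners at B3LYP-D3(BJ)/def2-SVP in the gas phase. The methyl member has a barrier for the methyl member of 74.9 kcal/mol in electronic energy above the complex of the two partners at B3LYP-D3(BJ)/def2-SVP in the gas phase.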